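`CC[C:6](=[CH2:8])[CH2:1][O:2][C:3]#[N:9]`

The ring of atoms where the bonds change has six members, C6, C1, O2, C3, N9 and C8, and it sits in this reaction: `CC[C:6](=[CH2:8])[CH2:1][O:2][C:3]#[N:9]>>CC[C:6]([CH2:8][N:9]=[C:3]=[O:2])=[CH2:1]`.

Reactant first, for my own reference: it is an allyl cyanate. C6 is the middle allyl carbon and carries an ethyl group. One neighbour of C6 is C8, a methylene end joined to it by a double bond; the other is C1, a methylene that holds O2. O2 is bonded to C3, and C3 is joined to N9 by a triple bond, giving a cyano group on the oxygen.

Now the changes. N9 attacks the methylene end: N9-C8 forms, and across the ring O2-C1 breaks. C6-C8 drops to a single bond and C1-C6 rises to a double bond. C3-O2 rises to a double bond and N9-C3 drops to a double bond. The product is an isocyanate: C8 now bears N9, which starts a chain of N9, C3 and O2 joined by two double bonds, and C1 is now the methylene end of the alkene.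

Of this reaction's class 34 reactions are computed by us and summarised on a card (the numbers of one class's reactions, counted together); each is, as drawn, a [3,3]-sigmatropic rearrangement of an allylic cyanate or thiocyanate to an isocyanate or isothiocyanate; all of them start from an allyl cyanate. From member to member of the card the group on the middle allyl carbon of the cyanate changes; as drawn they differ in nothing else. Energies are electronic energies at ωB97M-V/def2-TZVP//B3LYP-D3(BJ)/def2-SVP in the gas phase; a barrier counts from the minimum at the reactant end of the path. The card's barriers: median 20.0 kcal/mol; eight in ten from 18.8 kcal/mol to 23.4 kcal/mol. As an estimate for a member left out, the median of the others has a mean absolute error of 1.3 kcal/mol; for 79% of the members it lies within two kcal/mol. Made without this reaction, the estimate is 20.1 kcal/mol. Calculated, this reaction's barrier is 19.5 kcal/mol. This barrier lies inside the span in which eight of ten of the card's barriers lie. By 0.6 kcal/mol the estimate is too high: a miss smaller than the card's mean error, 1.3 kcal/mol. At the saddle point, for N9-C8 eight of ten of the card's reactions have 2.33 Å to 2.44 Å, the card estimates 2.41 Å, and the calculation gives 2.43 Å; for O2-C1 eight of ten of the card's reactions have 1.97 Å to 2.07 Å, the card estimates 2.02 Å, and the calculation gives 2.03 Å.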